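Which bonds change in the step `c1ccc(CC[C@@:1]2([Cl:3])[N:6]=[N:9]2)cc1>>c1ccc(CC[C:1][Cl:3])cc1.[N:6]#[N:9]`, and what stands on each of its two sides?

The reacting carbon C1 carries a chlorine, Cl3, and a chain of two methylene groups that ends in a phenyl group; its two remaining bonds run to the nitrogens N6 and N9. As drawn, from left to right, this step is a loss of dinitrogen from a diazirine to a carbene.

The reactant side is one molecule, `[Cl:3][C:1]1(CCc2ccccc2)[N:6]=[N:9]1`. This molecule holds a three-membered ring of one carbon and two nitrogens, with a nitrogen-nitrogen double bond inside that ring, and it bears no formal charge. The product side is two separate molecules, the carbene `[Cl:3][C:1]CCc1ccccc1` and dinitrogen, `[N:6]#[N:9]`. In the diazirine, C1 has four bonds as drawn; in the carbene, it has two and bears no formal charge. Dinitrogen consists of N6 and N9 alone. The bonds C1-N6 and C1-N9 both break in the same step, and with them the three-membered ring is gone. N6-N9 rises to a triple bond. No bond forms between atoms that are unbonded on the reactant side.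

The geometries, the harmonic frequencies and the energies all come from one level, B3LYP-D3(BJ)/def2-SVP in the gas phase; both reaction energies are differences between the separate, relaxed molecules of the two sides, product side less reactant side; throughout this class one molecule becomes two. This step's reaction energy is 14.2 kcal/mol in electronic energy and 10.0 kcal/mol with zero-point energy: a correction of -4.2 kcal/mol. Every vibration keeps some energy even at absolute zero, its zero-point energy; one molecule ends as two, so some vibrations have turned into free motion, and the product side holds less zero-point energy. Over all 8,144 computed steps in which one molecule becomes two, whatever their class, none larger than 24 non-hydrogen atoms, the corrections have their median at -3.8 kcal/mol; -5.0 kcal/mol to -2.4 kcal/mol holds four in five; for a step whose class is not counted, that gives: electronic reaction energy less 3.8 kcal/mol, margin 1.4 kcal/mol. The 107 steps counted for this class have their median correction at -4.1 kcal/mol, and four in five of the corrections lie between -4.4 kcal/mol and -3.2 kcal/mol; this step lies inside that range. The finer rule puts the reaction energy with zero-point energy of a further step of the class at its electronic reaction energy less 4.1 kcal/mol, margin 0.9 kcal/mol, as far as that range reaches from the median; neither margin says how accurate a reaction energy is at this level: each measures the spread of the correction. On this step the coarser rule gives 10.4 kcal/mol against 10.0 kcal/mol computed: 0.4 kcal/mol apart, inside the coarser rule's margin of 1.4 kcal/mol. The class's rule, worked likewise: 14.2 kcal/mol less 4.1 kcal/mol gives 10.1 kcal/mol, 0.1 kcal/mol from the computed 10.0 kcal/mol, inside the class's margin of 0.9 kcal/mol; here the class's rule comes nearer. B3LYP-D3(BJ)/def2-SVP puts this step's electronic reaction energy too high: on the same geometries ωB97M-V/def2-TZVP gives +7.8 kcal/mol.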